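`COC(=O)c1ccc(-[c:6]2[n:11][n:4][cH:1][n:8][n:7]2)cc1.[CH:9]#[CH:3]`

Bonds to make, read straight off the drawing: C6-C9 and C1-C3, in `COC(=O)c1ccc(-[c:6]2[n:11][n:4][cH:1][n:8][n:7]2)cc1.[CH:9]#[CH:3]>>COC(=O)c1ccc([C@:6]23[N:11]=[N:4][C@H:1]([N:8]=[N:7]2)[CH:3]=[CH:9]3)cc1`. As drawn, from left to right, this step is a Diels-Alder reaction of an azine with an alkyne. No bond is drawn as gone on the product side: the changes to existing bonds are all changes of order.

Left side, molecule one: `COC(=O)c1ccc(-c2nncnn2)cc1`, a tetrazine, meaning a six-membered ring of four nitrogens and two carbons, carrying a benzene ring whose para position holds a methyl ester group. Left side, molecule two: `C#C`, acetylene, two carbons joined by a triple bond with one hydrogen on each.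

The tetrazine ring reads C6, N11, N4, C1, N8, N7, so C6 and C1 are opposite ring atoms. C6 bears the benzene ring and C1 bears a hydrogen. Each has three neighbours on the left. C9 and C3 are the acetylene carbons, and each bears one hydrogen.

Right side: one molecule, `COC(=O)c1ccc([C@:6]23[CH:9]=[CH:3][C@H:1]([N:4]=[N:11]2)[N:8]=[N:7]3)cc1`, bicyclic, with no formal charges, same as the left. C6 and C1 are the bridgeheads, linked by three bridges of two atoms each: N11-N4, N7-N8 and C9-C3. C6 now has four neighbours: the benzene ring, N11, N7 and C9. C1 also has four: its hydrogen, N4, N8 and C3.

Bond orders as drawn: N11-N4 and N7-N8 each rise to a double bond. C6-N7, C6-N11, N8-C1 and N4-C1 each drop to a single bond. C9-C3, triple on the left, is a double bond on the right.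

All energies are electronic energies in the gas phase; the two levels differ in how the energy is computed, not in the structures: the geometries are those of B3LYP-D3(BJ)/def2-SVP; reaction energies are differences between the separate, relaxed molecules of the two sides. This step's reaction energy reads -30.6 kcal/mol at B3LYP/def2-SVP and -37.4 kcal/mol at B3LYP-D3(BJ)/def2-SVP; the shift is -6.8 kcal/mol. Within the class, over 182 counted steps, the same change of level shifts the reaction energy by -8.8 kcal/mol in the median, by -11.0 kcal/mol to -6.9 kcal/mol in eight of ten; among those counted, this step lies over that span. For a further step in this class, take 8.8 kcal/mol off its reaction energy at B3LYP/def2-SVP to estimate the one at B3LYP-D3(BJ)/def2-SVP; 2.2 kcal/mol is the margin, that span's farthest reach from its median; the margin is on the shift between the two levels alone, not on how accurate either level is. For this step the rule yields -30.6 kcal/mol less 8.8 kcal/mol, that is -39.4 kcal/mol; the calculation at B3LYP-D3(BJ)/def2-SVP has -37.4 kcal/mol; the difference, 2.0 kcal/mol, is inside the margin; without the median shift the two values lie 6.8 kcal/mol apart; since the margin is the span's longer side, a step beyond the end nearer the median can still lie inside it.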